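`c1cc([C:8](=O)/[CH:5]=[CH:6]/c2ccc(N3CCCCC3)cc2)sc1C.[S-:3]CCO`

How high a barrier stands between a thiolate sulfur and C6 of this substrate, and what does the transition state look like?

The step as drawn is `c1cc([C:8](=O)/[CH:5]=[CH:6]/c2ccc(N3CCCCC3)cc2)sc1C.[S-:3]CCO>>c1(sc(cc1)C)/[C:8]([O-])=[CH:5]\[C@@H:6]([S:3]CCO)c1ccc(cc1)N1CCCCC1`. The reaction is a conjugate addition of a thiolate to an unsaturated carbonyl compound.

In the substrate, C8 carries the carbonyl oxygen and a five-membered sulfur ring bearing a methyl group. C5 and C6 are joined by a double bond, and each carries one hydrogen. C6 also carries a benzene ring, and para to C6 that ring holds a piperidine ring attached through its nitrogen. In the hydroxyethanethiolate, S3 bears the formal negative charge, at the opposite end of a two-carbon chain from the hydroxyl group.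

One bond forms, C6-S3, and no bond breaks as drawn. In the product, C5-C6 becomes single and C8-C5 becomes a double bond, while the oxygen on C8 ends singly bonded and carries the negative charge.

How long is the forming C6-S3 contact at the transition state? The computed structure shows C6-S3 of length 2.50 Å at the saddle, beside C6-S3 at 1.90 Å at the end of the path.

Here, GFN2-xTB provided both the charges and the Wiberg bond orders. What do the bond orders say about the three bonds at the saddle point? The calculation returns a C6-S3 bond order of 0.32 in the transition structure, a C5-C6 bond order of 1.50 and a C8-C5 bond order of 1.21.

Which partner supplies the electrons for the new bond? In the calculation, the hydroxyethanethiolate has given up electron density at the saddle point, and the substrate has taken up electron density at the saddle point.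

The energies remain. Structures and energies were taken from OrbMol v2, which is a neural network potential. The potential aims to copy ωB97M-V in def2-TZVPD. A small network trained on like steps at the potential's target DFT level corrected geometries and energies alike. Throughout, counting starts at the complex of the two partners, in gas-phase electronic energy.

How high is the step? The computed step has a 9.8 kcal/mol barrier. What energy separates its two sides? The calculation yields an energy of reaction of 4.4 kcal/mol, from start to end of the path. One conformer and arrangement of the partners was followed, and a lower one is not ruled out. The drawing leaves out a hydrogen bond from a hydroxyl hydrogen to S3, present at all three points.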